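`OC[NH:3][O:6][CH3:2]`

C2-N3 to make, C2-O6 to break: `OC[NH:3][O:6][CH3:2]>>OC[N@@H+:3]([O-:6])[CH3:2]`. A carbon-nitrogen bond forms and a carbon-oxygen bond breaks: this pattern the step shares with the other members of its class, steps that start from one molecule, all from two public data sets, all recomputed at one level. The sorting looks at the changing bonds and at which of them share an atom, at nothing beyond in the molecule; the members hold up to 10 non-hydrogen atoms.

The reactant is one open-chain molecule with no formal charge on any atom. Its heavy atoms form an unbranched chain: a hydroxyl oxygen, a methylene carbon, N3, O6 and the methyl carbon C2. N3 carries three neighbours: the methylene carbon of the hydroxymethyl group, one hydrogen, and O6. O6 has two neighbours, N3 and C2, and with C2 it forms a methoxy group on nitrogen. C2 has three hydrogens, and C2-O6 is its one bond to a heavy atom. Both changing bonds meet at C2, and their other ends, N3 and O6, are directly bonded to each other in the drawing. The methyl group is therefore the unit that changes partner, from O6 to the neighbouring N3.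

The product is an amine oxide, neutral overall, with C2-N3 as its new bond. N3 now bears four substituents, the methyl group, the hydroxymethyl group, a hydrogen and O6, and a formal positive charge. O6 is bonded to N3 alone and bears a formal negative charge. With four different substituents N3 is a stereocentre, drawn with one definite configuration.

In this class one molecule passes through the saddle point; its barriers here are measured from the minimum at the reactant end of the path, at B3LYP-D3(BJ)/def2-SVP, on that level's own geometries and harmonic frequencies, the gas ideal at 1 atm, 298.15 K. A Gibbs free energy of activation adds to the electronic barrier the changes in zero-point energy, thermal enthalpy and, times minus the temperature, entropy. In free energy the barrier of this step reads 74.7 kcal/mol, in electronic energy 76.0 kcal/mol: they differ by the correction, -1.3 kcal/mol. Four in five of 111 counted steps of the class show a correction from -2.4 kcal/mol to -0.5 kcal/mol, median -1.6 kcal/mol; this step's correction lies inside that range. An estimate for a further step of the class: its electronic barrier with 1.6 kcal/mol taken off, give or take 1.1 kcal/mol; at least four counted steps in five bear that out. Checked on this step itself: 74.4 kcal/mol from the rule, 74.7 kcal/mol from the calculation, a distance of 0.3 kcal/mol, inside the margin.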